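`C[S:3]C(F)(F)F.FC(F)(F)c1cccc([C:7](=[O:8])[O:1][OH:6])c1`

Student: Which number is "the barrier" of a step, when one saddle point seems to carry so many?

Tutor: Let us begin with the molecules themselves. The sulfur S3 carries a methyl group and a trifluoromethyl group. In the other molecule, C7 holds the doubly bonded O8 and the singly bonded O1; O1 is joined to O6, and O6 carries H6. C7 also stands on a benzene ring, which has a trifluoromethyl group meta to it.

The step as drawn is `C[S:3]C(F)(F)F.FC(F)(F)c1cccc([C:7](=[O:8])[O:1][OH:6])c1>>C[S@@:3](C(F)(F)F)=[O:6].FC(F)(F)c1cccc([C:7]([OH:8])=[O:1])c1`. The step drawn here, read from left to right, is an oxidation of a sulfide or thiophene at sulfur by a peracid. Reading both sides, S3-O6 forms and H6-O8 forms, while O6-O1 breaks and O6-H6 breaks. O1-C7 rises to a double bond and C7-O8 drops to a single bond.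

What is open, then? How high does the saddle point stand over the starting molecules? How far does that height move with the kind of energy, with the level of theory and with the surrounding medium? And where does the step end?

A height needs a convention. The level is ωB97M-V/def2-TZVP//B3LYP-D3(BJ)/def2-SVP in the gas phase and the energies are given in electronic energy, unless something else is named; a barrier is counted from the separated molecules. The calculation gives the step a barrier of 20.6 kcal/mol in electronic energy above the separated molecules at ωB97M-V/def2-TZVP//B3LYP-D3(BJ)/def2-SVP in the gas phase.

That is one correct answer to your question, and each kind of energy brings its own. Zero-point energy is the vibrational energy that a molecule keeps even at absolute zero. With that term included, the step has a barrier of 20.1 kcal/mol in electronic energy with zero-point energy above the separated molecules at ωB97M-V/def2-TZVP//B3LYP-D3(BJ)/def2-SVP in the gas phase. Enthalpy comes next, with a barrier of 20.2 kcal/mol in enthalpy above the separated molecules at ωB97M-V/def2-TZVP//B3LYP-D3(BJ)/def2-SVP in the gas phase. Then free energy enters, with a barrier of 31.4 kcal/mol in free energy (harmonic, 1 atm) above the separated molecules at ωB97M-V/def2-TZVP//B3LYP-D3(BJ)/def2-SVP in the gas phase. Low modes can be treated apart, and that gives a barrier of 33.5 kcal/mol in free energy (low modes after Grimme, 1 atm) above the separated molecules at ωB97M-V/def2-TZVP//B3LYP-D3(BJ)/def2-SVP in the gas phase. A change of standard state gives a barrier of 29.5 kcal/mol in free energy (harmonic, 1 M) above the separated molecules at ωB97M-V/def2-TZVP//B3LYP-D3(BJ)/def2-SVP in the gas phase on the harmonic route. On the route with treated low modes, the same change gives a barrier of 31.6 kcal/mol in free energy (low modes after Grimme, 1 M) above the separated molecules at ωB97M-V/def2-TZVP//B3LYP-D3(BJ)/def2-SVP in the gas phase.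

Now return to electronic energy and vary the level of theory. Keeping the structures of the saddle point and of the minima on both sides as B3LYP-D3(BJ)/def2-SVP gave them, the barrier in electronic energy above the separated molecules in the gas phase is 10.7 kcal/mol at B3LYP-D3(BJ)/def2-SVP, 10.3 kcal/mol at B3LYP-D3(BJ)/6-31G(d), 23.8 kcal/mol at M06-2X/6-31G(d), 14.0 kcal/mol at PBE0-D3(BJ)/def2-SVP and 20.6 kcal/mol at ωB97M-V/def2-TZVP. Each level can also be set against the one that gave the geometries. For the same functional with another basis, in electronic energy in the gas phase, the change from B3LYP-D3(BJ)/def2-SVP to B3LYP-D3(BJ)/6-31G(d)//B3LYP-D3(BJ)/def2-SVP moves the barrier, counted from the separated molecules, by 0.4 kcal/mol, which counts as about the same. Of the other functionals, in electronic energy in the gas phase, the change from B3LYP-D3(BJ)/def2-SVP to PBE0-D3(BJ)/def2-SVP//B3LYP-D3(BJ)/def2-SVP raises the barrier, counted from the separated molecules, by 3.2 kcal/mol, and in electronic energy in the gas phase, the change from B3LYP-D3(BJ)/def2-SVP to M06-2X/6-31G(d)//B3LYP-D3(BJ)/def2-SVP raises the barrier, counted from the separated molecules, by 13.0 kcal/mol.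

The surrounding medium comes last. With the first solvent, going from the gas phase to a conductor-like polarizable continuum model of acetonitrile at B3LYP-D3(BJ)/def2-SVP, in electronic energy, lowers the barrier, counted from the separated molecules, by 3.3 kcal/mol, and going from the gas phase to the SMD (solvation model based on density) continuum model of acetonitrile at B3LYP-D3(BJ)/def2-SVP, in electronic energy, lowers the barrier, counted from the separated molecules, by 1.2 kcal/mol. With the second solvent, going from the gas phase to a conductor-like polarizable continuum model of toluene at B3LYP-D3(BJ)/def2-SVP, in electronic energy, lowers the barrier, counted from the separated molecules, by 1.7 kcal/mol, and going from the gas phase to the SMD (solvation model based on density) continuum model of toluene at B3LYP-D3(BJ)/def2-SVP, in electronic energy, moves the barrier, counted from the separated molecules, by 0.2 kcal/mol, which counts as about the same.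

Where does the step lead? The path shows a reaction energy in electronic energy between the minima at the two ends of the path at ωB97M-V/def2-TZVP//B3LYP-D3(BJ)/def2-SVP in the gas phase that comes to -45.0 kcal/mol. It also shows a reaction energy in electronic energy between the minima at the two ends of the path at B3LYP-D3(BJ)/def2-SVP in the gas phase that comes to -36.2 kcal/mol.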